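Which bonds, named by their atom labels, have to be made and broken in `C[Si](C)(C)C/[CH:6]=[CH:2]/[CH2:1][N:4]=[N+:3]=[N-:9]>>C[Si](C)(C)C[C@@H:6]([CH:2]=[CH2:1])[N:9]=[N+:3]=[N-:4]`?

As drawn, from left to right, this step is a [3,3]-sigmatropic shift of an allylic azide (Winstein rearrangement).

N9-C6 is the new bond on the product side, and N4-C1 is gone from it. Each of the two is a bond between nitrogen and carbon. They lie at opposite ends of the azide chain of N4, N3 and N9, and at opposite ends of the three-carbon chain of C1, C2 and C6.

What is the molecule on the left? It is an open-chain azide in which C1 is a methylene carbon bound to N4. N9 is the terminal nitrogen and bears the formal negative charge. C2-C6 is a double bond, drawn trans.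

What is the molecule on the right? It is an isomer of the reactant, and N9 is now the nitrogen bound to carbon. N4 is the terminal nitrogen and bears the formal negative charge. C1-C2 rises to a double bond, which makes C1 the methylene end of a vinyl group, and C2-C6 drops to a single bond.

What sits at the reacting atoms? C6 carries a trimethylsilylmethyl group, with the silicon one carbon away from C6. C1 carries no substituent beyond its azide on the left. C6 is a stereocentre in the product, drawn as a single enantiomer, and the reactant has no stereocentre.

Throughout this class one molecule becomes another; for both reaction energies the reactant side's energy is taken off the product side's: a difference between the reactant and the product, each at its lowest located minimum; a single level serves throughout, B3LYP-D3(BJ)/def2-SVP in the gas phase, for geometries and harmonic frequencies too. In electronic energy the reaction energy is 3.5 kcal/mol, with zero-point energy 3.1 kcal/mol: this step's correction comes to -0.4 kcal/mol. With the count of molecules unchanged no vibration is won from free motion or lost to it; each vibration holds zero-point energy even at absolute zero, and the correction comes from how stiff the vibrations are on either side. Leaving the class aside and counting all 14,077 computed steps in which one molecule becomes another, none larger than 26 non-hydrogen atoms, the median correction is 0.0 kcal/mol, four in five from -0.9 kcal/mol to +1.8 kcal/mol; for a step whose class is not counted, that gives: the electronic reaction energy as it stands, margin 1.8 kcal/mol. In this one class 108 steps are counted: median correction -0.5 kcal/mol, four fifths of them between -0.9 kcal/mol and -0.3 kcal/mol; this step lies inside that range. On a further step of the class the estimate of the reaction energy with zero-point energy is its electronic reaction energy less 0.5 kcal/mol, give or take 0.4 kcal/mol, that range's farthest reach from its median; the two margins come from how far the corrections scatter; the error of the level itself is in neither. Here the rule by the count of molecules leaves 3.5 kcal/mol as it stands, and the calculation gives 3.1 kcal/mol: a gap of 0.4 kcal/mol, inside that rule's margin of 1.8 kcal/mol. With the class's median instead, 3.5 kcal/mol less 0.5 kcal/mol makes 3.0 kcal/mol, 0.1 kcal/mol away from the computed 3.1 kcal/mol, inside the class's margin of 0.4 kcal/mol; the nearer estimate is the class's.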